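`C[C:7](=N)[CH3:1].O[OH:5]>>[CH4:1].[H]/N=[C:7](/C)[O:5]O` is the first reaction of this discussion, and `O=[CH:11]NCC[OH:10]>>[H][H].O=[C:11]1NCC[O:10]1` is the second. Each is one step in the calculation, drawn from the molecules that go in to the molecules that come out, and each drawing marks the heavy atoms whose bonds change. The two share no molecule.

The first reaction takes two molecules. One is `C[C:7]([CH3:1])=N`, the imine of acetone: the imine carbon, C7, carries a double bond to a nitrogen that bears one hydrogen, and it carries two methyl groups, one of them marked by its carbon, C1. The other is `O[OH:5]`, hydrogen peroxide, a chain of two oxygen atoms with a hydrogen on each; one oxygen is labelled O5 and its hydrogen is called H5. Four bonds change in the same step, two that break and two that form. C1-C7 breaks, which takes the marked methyl group off the imine carbon. O5-H5 breaks, which takes the marked oxygen's hydrogen off the peroxide. C1-H5 forms, and the methyl group and that hydrogen leave as `[CH4:1]`, methane. C7-O5 forms, and the peroxide oxygen takes the place of the methyl group on the imine carbon. What stands at the end is `[H]/N=[C:7](/C)[O:5]O`: C7 keeps its double bond to nitrogen and its unmarked methyl group, and now bears a hydroperoxy group. The bond between the two oxygen atoms is among the bonds left as drawn, and so is every bond of the unmarked methyl group. C7 has three neighbours at both ends of the drawing, and one of them has been exchanged, a carbon for an oxygen. Two molecules go in and two come out. In the calculation, the reacting atoms C1, H5, O5 and C7 form a ring of four atoms at the transition state.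

The level is ωB97M-V/def2-TZVP on geometries from B3LYP-D3(BJ)/def2-SVP in the gas phase throughout; the first reaction's barriers are counted from the separated molecules, the second's from the minimum at the reactant end of the path. A frequency calculation at B3LYP-D3(BJ)/def2-SVP gives the zero-point and thermal terms; the temperature is 298.15 K. For the first reaction, in kcal/mol: 75.7 in electronic energy, 71.9 with zero-point energy, 71.5 as an enthalpy, 82.4 as a free energy (harmonic, 1 atm), 80.6 as a free energy (low modes after Grimme, 1 M).

The second reaction takes one molecule, `O=[CH:11]NCC[OH:10]`. At one end stands a formamide group: C11 carries a double bond to oxygen, a hydrogen named H11 and a bond to nitrogen. From that nitrogen, which bears its own hydrogen, a chain of two methylene carbons runs to a hydroxyl group, whose oxygen is O10 and whose hydrogen is H10. Here, too, four bonds change in the same step. C11-H11 breaks and O10-H10 breaks, which frees both hydrogens. H10-H11 forms, and the two leave as `[H][H]`, a hydrogen molecule. O10-C11 forms, and the chain closes on itself. The product `O=[C:11]1NCC[O:10]1` holds a five-membered ring made up of C11, the nitrogen, the two methylene carbons and O10, with the double bond from C11 to oxygen outside the ring. It is a cyclic carbamate. The nitrogen, its hydrogen and the two methylene carbons carry no labels, and their bonds stay as drawn. C11 has three neighbours at both ends of the drawing, and one of them has been exchanged, a hydrogen for an oxygen. One molecule goes in and two come out. In the calculation, the reacting atoms H11, H10, O10 and C11 form a ring of four atoms at the transition state.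

The barrier of the second reaction, kind by kind, in kcal/mol: 82.6 (electronic energy), 77.5 (with zero-point energy), 76.7 (enthalpy), 78.8 (free energy, harmonic, 1 atm), 78.5 (free energy, low modes after Grimme, 1 M).

The left-hand side of each drawing bears on the choice of standard state. At 298.15 K a move of the standard state from 1 atm to 1 M takes 1.9 kcal/mol (RT ln 24.46) off a free-energy barrier where two molecules become one saddle point, as in the first reaction; where one species goes in, as in the second reaction, it changes nothing. What is left of the last step once the standard state is set aside, +0.1 in the first reaction and -0.3 kcal/mol in the second, is the low modes' treatment after Grimme.

Placed next to each other, the two drawings differ and agree in plain ways: two molecules go into the first reaction, one into the second reaction; in both a hydrogen is among the atoms whose bonds form or break. In each drawing a bond from oxygen to hydrogen breaks and a bond between carbon and oxygen forms. A bond from carbon to hydrogen forms in the drawing of the imine and breaks in the drawing of the formamide. The bond between two carbons that breaks in the imine drawing has no counterpart in the formamide, where a bond between two hydrogens forms instead. Each reaction sends off a molecule that holds a hydrogen from a marked atom. No ring stands on the left of either drawing; the imine ends with an open chain on its carbon, and the formamide ends as a ring.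

Between the exchange on the imine carbon and the ring closure of the formamide, the second reaction's barrier is the higher by 6.9 kcal/mol in electronic energy and the lower by 2.1 kcal/mol in free energy (low modes after Grimme, 1 M): the two have changed places. Each drawing has two bonds that form and two that break, and each passes through one saddle point with a ring of four reacting atoms. Step by step, the first reaction's barrier less the second's changes by +1.3 with zero-point energy, by +0.4 on the way to enthalpy, by +8.8 on the way to free energy and by -1.5 kcal/mol in the last step: together +9.0 kcal/mol, from -6.9 kcal/mol in electronic energy to +2.1 kcal/mol in free energy (low modes after Grimme, 1 M). No step moves the gap as far as the step to free energy; the step to free energy and the last step pull against each other.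

With the imine and the peroxide on one side and the formamide alone on the other, from enthalpy to free energy (harmonic, 1 atm) the first reaction's barrier shifts by +10.9 and the second reaction's by +2.1 kcal/mol; 8.8 kcal/mol lies between the two steps, and the higher one is the first reaction's. At the saddle point of the first reaction, the imine and the peroxide are one structure. Of the first reaction's step of +10.9 kcal/mol from enthalpy to free energy (harmonic, 1 atm), translation gives +10.5, rotation +4.1, the vibrations -3.7 kcal/mol. The formamide is one molecule on the left of its drawing and is still one structure at its saddle point. The second reaction: translation 0.0, rotation +0.2, vibrations +1.9 kcal/mol: together the step of +2.1 kcal/mol from enthalpy to free energy (harmonic, 1 atm). Set against the drawings, two molecules on one left-hand side and one on the other, of the two steps from enthalpy to free energy, the motion of whole molecules (translation and rotation) gives +14.6 in the first reaction and +0.2 kcal/mol in the second reaction: in the first reaction the vibrations give back a part of what the lost motion costs. In the present pair, one reaction starting from the imine and the peroxide and one from the formamide alone, the step from enthalpy to free energy is the higher for the reaction from two molecules, as in 100 of 100 pairs of this kind. Where two molecules must meet, the saddle point has less freedom of motion than the separate molecules; the entropy lost, times the temperature, adds to the free-energy barrier. Returning to the two reactions as drawn, the step that moves the barrier most is the step from enthalpy to free energy (harmonic, 1 atm) in the first reaction (+10.9 kcal/mol) and the step from electronic energy to electronic energy with zero-point energy in the second (-5.1 kcal/mol).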